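`CC(C)(C)[N+:1](=[CH2:3])[O-:7].CO[C:5]#[CH:9]`

A tert-butyl group sits on N1 and a methoxy group on C5 in the reaction as drawn: `CC(C)(C)[N+:1](=[CH2:3])[O-:7].CO[C:5]#[CH:9]>>CO[C:5]1=[CH:9][CH2:3][N:1](C(C)(C)C)[O:7]1`. As drawn, from left to right, this step is a 1,3-dipolar cycloaddition of a nitrone to an alkyne. On the left, the nitrone has a formal positive charge on N1, which has three neighbours: the tert-butyl group, O7 with the formal negative charge, and C3, a methylene end joined to N1 by a double bond. Its partner is a terminal alkyne: C9 carries one hydrogen and a triple bond to C5, and the oxygen of the methoxy group is attached directly to C5. On the right stands one neutral molecule, a five-membered ring made up of N1, C3, C9, C5 and O7, with no formal charges. Two bonds are new: C3-C9 forms between the methylene end and the hydrogen-bearing alkyne carbon, and O7-C5 forms between the nitrone oxygen and the methoxy-bearing alkyne carbon. No bond is gone on the product side. C3-N1 drops to a single bond. C9-C5 drops to a double bond, the one double bond of the ring. C5 ends up bonded to two oxygens, O7 and the methoxy oxygen. A reaction energy is the difference between the separate, relaxed molecules of the two sides; both levels are run on one set of geometries, from B3LYP-D3(BJ)/def2-SVP; the energies are electronic, in the gas phase. This step's reaction energy reads -56.1 kcal/mol at M06-2X/def2-TZVP and -59.2 kcal/mol at ωB97M-V/def2-TZVP; that is a shift of -3.1 kcal/mol. In this class, with 416 steps counted, shifts run from -3.7 kcal/mol to -1.9 kcal/mol in eight cases of ten, with a median of -2.8 kcal/mol; among those counted, this step lies inside that span. Given a further step of the class, take 2.8 kcal/mol off the value at M06-2X/def2-TZVP, and the result estimates that step's reaction energy at ωB97M-V/def2-TZVP, usually to within 0.9 kcal/mol, that span's farthest reach from its median; it is the shift's spread that the margin measures: how near either level comes to the true value is another matter. Applied to this step, the rule turns -56.1 kcal/mol into -58.9 kcal/mol (less 2.8 kcal/mol); the value computed at ωB97M-V/def2-TZVP is -59.2 kcal/mol; the two values lie 0.3 kcal/mol apart, inside the margin.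

How often such an estimate holds was counted on some computed cases of the class; for further cases it may hold less often.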